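Two bonds have to be made in `C/[N:9]=[N+:6](\C)[N-:7]C.FC(F)(F)[C:3]#[CH:2]>>C[N:9]1[N:6](C)[N:7](C)[C:3](C(F)(F)F)=[CH:2]1`, N9-C2 and N7-C3, and none is drawn as broken outright.

The step drawn here, read from left to right, is a 1,3-dipolar cycloaddition of an azimine to an alkyne.

The azimine is an open chain of three nitrogen atoms, N9, N6 and N7. As drawn, N9 and N6 share a double bond, N6 and N7 share a single bond, N6 carries the formal positive charge and N7 the formal negative charge. Each of the three nitrogen atoms bears one methyl group, and none bears a hydrogen. The two outer atoms of the chain, N9 and N7, are the ones that take up the new bonds, while the middle atom, N6, takes part in no new bond.

The alkyne has its triple bond between C2 and C3. C2 is the terminal carbon and bears one hydrogen. C3 bears the trifluoromethyl group. The two ends of the triple bond therefore differ, and the reaction as drawn pairs them in one definite way: N9 goes to the hydrogen-bearing C2, and N7 goes to C3, the carbon with the trifluoromethyl group.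

In the product, N9-C2 and N7-C3 are new bonds, and they close a ring of five atoms, running N9, N6, N7, C3, C2 and back to N9. N9-N6 drops to a single bond, and C2-C3 drops to a double bond, the one double bond of the ring. N6-N7 is drawn as a single bond on both sides of the arrow. The formal charges of the azimine are gone, since the product is drawn with none. The three methyl groups stay on their nitrogen atoms, the hydrogen stays on C2 and the trifluoromethyl group stays on C3. The ring thus holds three adjacent nitrogen atoms, each with its methyl group, and the trifluoromethyl group stands on the ring carbon bonded to N7.

At the saddle point the five reacting atoms N9, N6, N7, C3 and C2 form a ring. The path from that saddle point was followed down to both ends.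

Counted from the complex of the two partners, the energies are electronic, at B3LYP-D3(BJ)/def2-SVP in the gas phase; how far a bond has come is measured by the share made of its change in Wiberg bond order from end to end of the path. 9.5 kcal/mol is the barrier, -53.9 kcal/mol the reaction energy. The saddle point in numbers: N9-C2 2.07 Å (bond order 0.35) and N7-C3 2.30 Å (bond order 0.25). There the two forming bonds have come 27% of their way on the mean; in its class, 158 steps computed alike, the median is 30% and eight of ten lie between 28% and 32%: this step lies at the lower edge of that span, within a point of its end. Up to a reaction energy of -51.5 kcal/mol, their median, these steps make up the more downhill half, with saddle points at a median of 29%; the other half at 30%: within a point of each other: in this class the two halves do not part; this step is of the more downhill half. Three classes computed alike, in the order of their median reaction energies, each with that median and with the median of how far the bonds have come at its saddle points: this step's class, 158 steps: -51.5 kcal/mol, 30%; a cycloreversion of a primary ozonide to a carbonyl oxide and a carbonyl compound, 32 steps: -10.1 kcal/mol, 54%; a loss of carbon dioxide from a 1,3,4-oxathiazol-2-one to a nitrile sulfide, 44 steps: +8.6 kcal/mol, 62%. On a next step of this step's class allow for 2 points to either side of the class's median: eight of ten or more of its steps lie within that.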